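In the reaction `Cl[C:3]([CH:5]=[CH2:8])=[CH2:2].C[CH:9]=[S:4]>>C[C@@H:9]1[CH2:8][CH:5]=[C:3](Cl)[CH2:2][S:4]1`, a chlorine atom sits on C3, directly beside the methylene end C2, and a methyl group sits on the reacting carbon C9. The step drawn here, read from left to right, is a hetero-Diels-Alder reaction of a diene with a thiocarbonyl compound. The diene `[CH2:8]=[CH:5][C:3](=[CH2:2])Cl` has its methylene ends at C2 and C8 and its inner carbons at C3 and C5, with C5 bearing one hydrogen. The partner `C[CH:9]=[S:4]` has its carbon-sulfur double bond between C9 and S4. Two bonds form: C8-C9 joins a methylene end to the thiocarbonyl carbon, and C2-S4 joins the other methylene end to sulfur. C3-C2, C8-C5 and C9-S4 each drop to a single bond, and C5-C3 rises to a double bond. The product `C[C@@H:9]1[CH2:8][CH:5]=[C:3](Cl)[CH2:2][S:4]1` is a six-membered ring in which S4 bears C2 and C9, and C9 is now a stereocentre.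
Barriers from the separated molecules, in electronic energy, in the gas phase, on geometries optimised at B3LYP-D3(BJ)/def2-SVP. This step's barrier reads 14.4 kcal/mol at B3LYP/def2-SVP and 5.4 kcal/mol at B3LYP-D3(BJ)/def2-SVP, a move by -9.0 kcal/mol. Its class, 148 steps computed alike, has a median of -12.4 kcal/mol for that change, with eight of ten from -14.7 kcal/mol to -9.6 kcal/mol: this step lies over the upper end of that span. The barrier at B3LYP-D3(BJ)/def2-SVP of a next step computed alike is estimated by its barrier at B3LYP/def2-SVP with the class's median added, give or take 2.8 kcal/mol: among the steps counted the allowance covered eight of ten or more. Left as it stands, this step's 14.4 kcal/mol at B3LYP/def2-SVP lies 9.0 kcal/mol from its barrier at B3LYP-D3(BJ)/def2-SVP; adding the median gives 2.0 kcal/mol and leaves 3.4 kcal/mol: outside the allowance. None of the 148 steps counted is this step.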